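`C[C@H:5]1[C:2](Br)=[CH:7][CH2:1][S:4]1(=O)=O`

A methyl group sits on C5 and a bromine atom on C2, the ring carbon bonded to C5. C5 is also bonded to S4 and carries one hydrogen. It is the one stereocentre of the molecule as drawn. C2 is joined by a double bond to C7, which bears one hydrogen and is bonded to C1, a methylene carbon. C1 is bonded to S4, and S4 carries two doubly bonded oxygen atoms. Each starting compound is a five-membered cyclic sulfone with one carbon-carbon double bond in the ring.

Two starting structures enter the comparison: `C[C@H:5]1[C:2](Br)=[CH:7][CH2:1][S:4]1(=O)=O` for the Z-alkene path and `C[C@@H:5]1[C:2](Br)=[CH:7][CH2:1][S:4]1(=O)=O` for the E-alkene path. They are mirror images, differing only in the configuration at C5, but the hand drawn is arbitrary, and either enantiomer can take either path. The two reactions are `C[C@H:5]1[C:2](Br)=[CH:7][CH2:1][S:4]1(=O)=O>>C/[CH:5]=[C:2](\Br)[CH:7]=[CH2:1].O=[S:4]=O` and `C[C@@H:5]1[C:2](Br)=[CH:7][CH2:1][S:4]1(=O)=O>>C/[CH:5]=[C:2](/Br)[CH:7]=[CH2:1].O=[S:4]=O`. Reading across either arrow, C5-S4 breaks and C1-S4 breaks in the same step. C5-C2 rises to a double bond, C7-C1 rises to a double bond and C2-C7 drops to a single bond. The bonds that change are thus identical on the two paths, and each path goes by the name of the alkene that it gives. The Z-alkene path gives `[CH2:1]=[CH:7]/[C:2](Br)=[CH:5]/C`, with the methyl group and the bromine on one side of the new C5-C2 double bond. The E-alkene path gives `[CH2:1]=[CH:7]/[C:2](Br)=[CH:5]\C`, with the methyl group on the side of C7 and the bromine across from it. Both paths release `O=S=O`.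

From these structures the forecaster pictured the methyl group on C5 swinging as that carbon flattens. The forecaster reasoned that the E-alkene would need an inward turn of the methyl group, but mistakenly placed the resulting contact at the hydrogen on C7, which points outward, rather than at a hydrogen on C1. It reasoned that the Z-alkene would arise by an outward turn into open space. The forecaster expected the contact between methyl and bromine to be the only penalty on that path. The forecaster expected that the Z-alkene path would have the lower barrier. It judged that the inward contact would outweigh the contact with the bromine, and it guessed a figure for that gap.

Unless something else is named, an energy here is an electronic energy at ωB97M-V/def2-TZVP on geometries from B3LYP-D3(BJ)/def2-SVP in the gas phase, and a barrier is counted from the reactant at its lowest located minimum. Concerning the order of the two paths, the blind forecast that the Z-alkene path would have the lower barrier holds: the barrier in electronic energy above the reactant at its lowest located minimum at ωB97M-V/def2-TZVP//B3LYP-D3(BJ)/def2-SVP in the gas phase on the Z-alkene path, 32.9 kcal/mol, is lower than that on the E-alkene path, 38.3 kcal/mol. The blind forecast of 3.0 kcal/mol for the gap by which the Z-alkene path would lie below the other, both barriers taken in electronic energy above the reactant at its lowest located minimum at ωB97M-V/def2-TZVP//B3LYP-D3(BJ)/def2-SVP in the gas phase, came out 2.4 kcal/mol too small. Put as a single difference between the two saddle points, the barrier in electronic energy above the reactant at its lowest located minimum at ωB97M-V/def2-TZVP//B3LYP-D3(BJ)/def2-SVP in the gas phase of the Z-alkene path lies 5.4 kcal/mol below that of the E-alkene path. In the calculation, the Z-alkene path is favoured over the E-alkene path, of the paths computed.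

The structures of the two saddle points are the next question. By bond order is meant the Wiberg bond order in the IAO basis, by charge the IAO charge, at B3LYP-D3(BJ)/def2-SVP. Along the reaction path, the transition state is central in both paths. The two paths are about the same in the share of its change in bond order that C5-S4 has made, the share of its change in bond order that C1-S4 has made, the charge on C5 and the charge on C1, all at the transition state. For the sulfur atom, the calculation has S4 with a charge of 1.52 e at the Z-alkene transition state and S4 with a charge of 1.50 e at the E-alkene transition state.

The product sides come next. They share the sulfur dioxide and differ in the geometry of the alkene. The reaction energy in electronic energy between the separate, relaxed molecules of the two sides at ωB97M-V/def2-TZVP//B3LYP-D3(BJ)/def2-SVP in the gas phase on the Z-alkene path, 15.6 kcal/mol, is lower than that on the E-alkene path, 17.4 kcal/mol.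

The level used for the geometries offers a second look at the two barriers. The barrier in electronic energy above the reactant at its lowest located minimum at B3LYP-D3(BJ)/def2-SVP in the gas phase on the E-alkene path, 23.5 kcal/mol, is higher than that on the Z-alkene path, 19.4 kcal/mol.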